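`COC(OC)[C:5]#[N+:8][N-:6]/[C:1](OC)=[N:7]/C`

Three groups sit on or next to the reacting atoms of this open chain. C5 bears a dimethoxymethyl group and is triply bonded to N8, which carries the formal positive charge. N6 carries the formal negative charge and links N8 to C1. C1 bears a methoxy group and is double-bonded to N7, and N7 bears a methyl group. The reaction as drawn is `COC(OC)[C:5]#[N+:8][N-:6]/[C:1](OC)=[N:7]/C>>COC(OC)[c:5]1[n:7](C)[c:1](OC)[n:6][n:8]1`. The step drawn here, read from left to right, is a ring closure of an N-imidoyl nitrile imine to a 4H-1,2,4-triazole. The two ends of the chain meet at C5 and N7: C5-N7 forms, and C5, N8, N6, C1 and N7 make up the five-membered ring of the product. In the same step, N6-C1 gains double-bond character, C1-N7 loses double-bond character, and the C5-N8 triple bond drops to a double bond of the aromatic ring.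

The saddle point and the minima on both sides were optimised at B3LYP-D3(BJ)/def2-SVP in gas phase, and each other level named below is a single point on those structures. How high is the barrier to this closure, what reaction energy comes with it, and what values does each other level give for these two quantities? What follows is electronic energy at B3LYP-D3(BJ)/def2-SVP in the gas phase, with each barrier counted from the reactant at its lowest located minimum, wherever nothing else is named. On that footing, the step has a barrier that comes to 8.2 kcal/mol above the reactant at its lowest located minimum, in electronic energy at B3LYP-D3(BJ)/def2-SVP in the gas phase. The calculation assigns it a reaction energy that comes to -55.3 kcal/mol between the reactant and the product, each at its lowest located minimum, in electronic energy at B3LYP-D3(BJ)/def2-SVP in the gas phase.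

What happens when the functional stays and the basis set changes? The next single point is B3LYP-D3(BJ)/6-31G(d). It yields a barrier that comes to 7.3 kcal/mol above the reactant at its lowest located minimum, in electronic energy at B3LYP-D3(BJ)/6-31G(d)//B3LYP-D3(BJ)/def2-SVP in the gas phase. For the two ends of the step, it yields a reaction energy that comes to -56.5 kcal/mol between the reactant and the product, each at its lowest located minimum, in electronic energy at B3LYP-D3(BJ)/6-31G(d)//B3LYP-D3(BJ)/def2-SVP in the gas phase. With B3LYP-D3(BJ)/def2-SVP as the reference, B3LYP-D3(BJ)/6-31G(d)//B3LYP-D3(BJ)/def2-SVP moves the barrier, counted from the reactant at its lowest located minimum, by no more than 0.9 kcal/mol, in electronic energy in the gas phase: the two values count as about the same.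

The remaining two levels share a different functional, each with its own basis set. What values do they assign to the step? One of them gives a barrier that comes to 7.2 kcal/mol above the reactant at its lowest located minimum, in electronic energy at ωB97X-D/6-311+G(d,p)//B3LYP-D3(BJ)/def2-SVP in the gas phase. Its value for the two ends is a reaction energy that comes to -62.1 kcal/mol between the reactant and the product, each at its lowest located minimum, in electronic energy at ωB97X-D/6-311+G(d,p)//B3LYP-D3(BJ)/def2-SVP in the gas phase. The other gives a barrier that comes to 7.7 kcal/mol above the reactant at its lowest located minimum, in electronic energy at ωB97X-D/def2-TZVP//B3LYP-D3(BJ)/def2-SVP in the gas phase. For the two ends, it gives a reaction energy that comes to -61.3 kcal/mol between the reactant and the product, each at its lowest located minimum, in electronic energy at ωB97X-D/def2-TZVP//B3LYP-D3(BJ)/def2-SVP in the gas phase. With B3LYP-D3(BJ)/def2-SVP as the reference, ωB97X-D/def2-TZVP//B3LYP-D3(BJ)/def2-SVP moves the barrier, counted from the reactant at its lowest located minimum, by no more than 0.5 kcal/mol, in electronic energy in the gas phase: the two values count as about the same.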